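We write the step across the board: `C[C:9](C)=[N+:6]=[N-:2].CCOC(=O)C[C:4]#[CH:5]>>CCOC(=O)C[C:4]1=[CH:5][C:9](C)(C)[N:6]=[N:2]1`. The forecaster reasoned from the two methyl groups on C9 to begin with: they should raise the filled frontier orbital of the diazo unit and make C9 its nucleophilic end. As drawn, from left to right, this step is a 1,3-dipolar cycloaddition of a diazo compound to an alkyne. Let us name the players: partner A is `C[C:9](C)=[N+:6]=[N-:2]`, which bears N2, N6 and C9, and partner B is `[CH:5]#[C:4]CC(=O)OCC`, which bears C4 and C5. C9 carries both methyl groups and is bonded to N6, and N6 links it to the terminal nitrogen N2. C5 is the terminal carbon of the triple bond and bears its hydrogen, and C4 carries the methylene group that leads on to the ester group. Two bonds form, C9-C5 and N2-C4, and a ring of five atoms closes.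

The forecaster judged the alkyne to be nearly unactivated. It reasoned that an ester group one methylene away from C4 could lower the empty orbital only weakly by induction, and that it could not conjugate with the triple bond. The forecaster expected a barrier above that of a strongly electron-poor alkyne, though short of prohibitive. It reasoned that the interaction of C9 with the alkyne should dominate. The forecaster expected C9 to stand closer to C5 at the transition state than N2 to C4, with the nitrogen end trailing. The forecaster reasoned that two new sigma bonds should release plenty of free energy, and that this release and the long forming distances should make the transition state early.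

Now we need a number for the climb, and the convention comes with it: unless something else is named, an energy here is a free energy (harmonic, 1 M) at ωB97M-V/def2-TZVP on geometries from B3LYP-D3(BJ)/def2-SVP in the gas phase and a barrier is counted from the complex of the two partners. For this step the calculation gives a barrier of 19.2 kcal/mol at ωB97M-V/def2-TZVP//B3LYP-D3(BJ)/def2-SVP in the gas phase, in free energy (harmonic, 1 M), above the complex of the two partners. The blind forecast of 18.0 kcal/mol for the barrier in free energy (harmonic, 1 M) above the complex of the two partners at ωB97M-V/def2-TZVP//B3LYP-D3(BJ)/def2-SVP in the gas phase was 1.2 kcal/mol too low, which counts as a hit. The whole step carries a reaction energy of -48.7 kcal/mol at ωB97M-V/def2-TZVP//B3LYP-D3(BJ)/def2-SVP in the gas phase, in free energy (harmonic, 1 M), between the minima at the two ends of the path.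

We turn to the geometry of the saddle point. The optimised structure has C9-C5 measuring 2.24 Å at the transition state. The forecast of 2.22 Å for C9-C5 was 0.02 Å too short, which counts as a hit. For the other new contact the structure shows N2-C4 measuring 2.39 Å. The forecast of 2.50 Å for N2-C4 was 0.11 Å too long, which counts as a hit. For scale, the finished ring has C9-C5 measuring 1.50 Å at the product end of the path and N2-C4 measuring 1.44 Å.

Frontier levels come next, and the calculation places the HOMO of partner A at -5.4 eV at B3LYP-D3(BJ)/def2-SVP and the HOMO of partner B at -7.3 eV at B3LYP-D3(BJ)/def2-SVP. On the empty side we write down the LUMO of partner A at -1.0 eV at B3LYP-D3(BJ)/def2-SVP and the LUMO of partner B at 0.0 eV at B3LYP-D3(BJ)/def2-SVP. The gap from the HOMO of partner B to the LUMO of partner A at B3LYP-D3(BJ)/def2-SVP, 6.2 eV, is larger than the gap from the HOMO of partner A to the LUMO of partner B at B3LYP-D3(BJ)/def2-SVP, 5.3 eV. We now follow the charge, and a word on the scheme comes with it: by bond order is meant the Wiberg bond order in the IAO basis, by charge the IAO charge, at B3LYP-D3(BJ)/def2-SVP. Partner A has given up 0.12 e of charge at the transition state, and partner B has taken up 0.12 e of charge at the transition state. On the carbon terminus we set -0.05 e on C9 at the reactant end of the path beside 0.04 e on C9 at the transition state. At the terminal nitrogen the pair is -0.20 e on N2 at the reactant end of the path and -0.13 e on N2 at the transition state.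

How far have the bonds come? The two new bonds carry a bond order of 0.28 for C9-C5 and a bond order of 0.21 for N2-C4. The framework brought by the partners shows a bond order of 1.29 for C9-N6, a bond order of 2.59 for C5-C4 and a bond order of 2.28 for N6-N2. C9-C5 stands at 28% of its change in bond order, and N2-C4 stands at 20% of its change in bond order. The two forming bonds have made 24% of their change in bond order on average, with a synchronicity of 0.83 at the transition state. Along the path the bonds change in one stage. Where on the path does this saddle point stand? The blind forecast that the transition state would be early holds: the saddle point is early.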